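Question: which bonds change in the step `c1cc([C@@H:5]([CH2:3][CH:7]=[CH2:1])[CH:4]=[CH2:9])co1>>c1cc(/[CH:5]=[CH:4]/[CH2:9][CH2:1][CH:7]=[CH2:3])co1`, and what barrier does it carry beside the other steps of its class?

Answer: C5 carries, besides its hydrogen, three groups: the furan ring, joined through a ring carbon that is not next to the oxygen; a vinyl group, C4 and C9; and an allyl group, C3, C7 and C1. With four different substituents C5 is a stereocentre, and the reactant is drawn as a single enantiomer. Read along the carbons, the reactant holds the chain C9, C4, C5, C3, C7, C1, with a double bond at each end, C4 to C9 and C7 to C1. The furan ring is the one substituent on this chain other than hydrogen. C9 and C1 are both unsubstituted methylene ends, and C3 is a methylene group between C5 and C7.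

As drawn, from left to right, this step is a Cope rearrangement.

One carbon-carbon single bond is made and one is lost: C1-C9 forms and C3-C5 breaks. In the same step C5-C4 rises to a double bond and C4-C9 drops to a single bond; on the other side of the chain, C7-C3 rises to a double bond and C1-C7 drops to a single bond. C1 and C9, the former alkene ends, are now two neighbouring methylene groups. C3 is a new terminal methylene, doubly bonded to C7. C5 has given up its stereocentre: it bears the furan ring and one hydrogen and is doubly bonded to C4, and that new double bond is drawn trans, the furan ring on C5 opposite C9 on C4. At the saddle point the reacting atoms C1, C7, C3, C5, C4 and C9 form a ring of six atoms, a chair.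

Counted from the reactant at its lowest located minimum: electronic energies, gas phase, geometries from B3LYP-D3(BJ)/def2-SVP throughout. At B3LYP/def2-SVP this step's barrier is 30.8 kcal/mol, at B3LYP-D3(BJ)/def2-SVP 28.2 kcal/mol: a move by -2.6 kcal/mol. In its class, 506 steps computed alike, the same change comes to -2.6 kcal/mol in the median and to between -5.0 kcal/mol and -1.6 kcal/mol in eight of ten: this step lies inside that span. A next step of this class computed alike: its barrier at B3LYP/def2-SVP plus the class's median, give or take 2.4 kcal/mol, is what to expect at B3LYP-D3(BJ)/def2-SVP: it held in eight of ten or more of these steps. Tried on this step: 28.2 kcal/mol expected, 28.2 kcal/mol found at B3LYP-D3(BJ)/def2-SVP: off by 0.0 kcal/mol, inside the allowance.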